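Which bonds change, and between which atoms, in `CCC/[N:8]=[CH:6]/[CH:3]=[CH:1]\[O:4][C:9](C)=O>>CCC[N:8](/[CH:6]=[CH:3]\[CH:1]=[O:4])[C:9](C)=O`, and what does the barrier of this step come to?

N8-C9 has to form and O4-C9 has to break. As drawn, from left to right, this step is a 1,5-shift of an acyl group from oxygen to nitrogen.

The reactant is an open chain. At one end stands N8, an imine nitrogen that bears a propyl group and is double-bonded to C6. At the other end stands O4, the single-bonded oxygen of an enol ester, joined to C1 and to the acyl carbon C9. Along the chain, C6, C3 and C1 each bear one hydrogen; C6 and C3 are joined by a single bond, C3 and C1 by a double bond. As drawn, the propyl group and C3 stand trans across the double bond N8-C6, and C6 and O4 stand cis across the double bond C3-C1. C9 carries a methyl group and a doubly bonded oxygen, and it keeps both in this step.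

The four bonds of the chain between N8 and O4 each change their order: N8-C6 drops to a single bond, C6-C3 rises to a double bond, C3-C1 drops to a single bond, and C1-O4 rises to a double bond.

The product `CCC[N:8](/[CH:6]=[CH:3]\[CH:1]=[O:4])[C:9](C)=O` is new at both ends. N8 is now an amide nitrogen that bears the propyl group, C6 and the acyl carbon C9. C1 is now an aldehyde carbon with O4 as its carbonyl oxygen. The new double bond C6-C3 is drawn with N8 and C1 cis.

Both barriers count from the reactant at its lowest located minimum, at B3LYP-D3(BJ)/def2-SVP, with geometries and harmonic frequencies of that level, as an ideal gas at 298.15 K and 1 atm; in this class one molecule passes through the saddle point. A Gibbs free energy of activation adds to the electronic barrier the changes in zero-point energy, thermal enthalpy and, times minus the temperature, entropy. A correction of +3.2 kcal/mol leads from 10.9 kcal/mol in electronic energy to 14.1 kcal/mol in free energy. The entropy term alone comes to +4.0 kcal/mol: a single molecule keeps its translation and nearly all its rotation on the way to the saddle point. Over 96 counted reactions of the class: a median of +2.0 kcal/mol, +1.2 kcal/mol to +2.5 kcal/mol for four in five; here it lies over that range. A margin of 0.8 kcal/mol around the electronic barrier plus 2.0 kcal/mol took in at least four in five of these reactions: keep it for a further reaction. Here: 10.9 kcal/mol plus 2.0 kcal/mol makes 12.9 kcal/mol, against 14.1 kcal/mol computed: 1.2 kcal/mol apart, outside the margin.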